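Let us put the two structures on the board and start with what the forecaster could see and what it could see nothing of. It had the drawn molecules, the list of bonds that change, the level and the medium. It had no number from any calculation. To fix our names, partner A is `[N-:6]=[N+:5]=[N:8]c1ccc(F)cc1`, which bears N5, N6 and N8, and partner B is `[CH2:1]=[C:9](C)C`, which bears C1 and C9. The labelled reaction is `Fc1ccc([N:8]=[N+:5]=[N-:6])cc1.C[C:9](C)=[CH2:1]>>C[C:9]1(C)[N:8](c2ccc(F)cc2)[N:5]=[N:6][CH2:1]1`.

We read the drawing together. In the azide, N8 carries the fluorophenyl ring, N5 is the middle nitrogen with the formal positive charge, and N6 is the terminal nitrogen with the formal negative charge. In the alkene, C9 carries two methyl groups and C1 is a plain methylene end. N8-C9 forms and N6-C1 forms, and the product `C[C:9]1(C)[CH2:1][N:6]=[N:5][N:8]1c1ccc(F)cc1` has a ring of five atoms. C9-C1 drops to a single bond, and so does N8-N5.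

Now the forecast, kept brief. The forecaster reasoned that the filled orbital of the alkene would interact with the empty orbital of the azide. It thought that the filled orbital would weigh toward C1 and that the empty one would weigh toward N6. It therefore expected N6 to come close to C1 at the saddle point. The forecaster argued that N8 would stay at a greater distance from C9, since the two methyl groups and a weaker orbital overlap should keep it back. On the climb, the forecaster reasoned that the azide would have to bend and that the alkene would have to give up its pi bond. It thought that the methyl groups would add some cost and would also help the alkene to donate. From these points it guessed a barrier counted from the complex of the two partners. The forecaster judged that both new bonds would still be long at the saddle point, and it guessed a central transition state.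

We turn to the calculation, geometry before anything else. In the optimised saddle point the reacting atoms form a ring of five atoms, and the path runs in one stage. On the side of the methyl-bearing carbon we find N8-C9 measuring 2.26 Å at the transition state. The forecast of 2.50 Å for N8-C9 was 0.24 Å too long. At the methylene end the same structure has N6-C1 measuring 2.07 Å. For this second contact, the forecast of 2.12 Å for N6-C1 was 0.05 Å too long, which counts as a hit. For scale, we note where each distance ends up: the ring has N8-C9 measuring 1.50 Å at the product end of the path and N6-C1 measuring 1.47 Å.

Before we go to the energy, a glance at the frontier orbitals of the separate partners, which the calculation also supplies: the gap from the HOMO of partner A to the LUMO of partner B at B3LYP-D3(BJ)/def2-SVP, 6.9 eV, is larger than the gap from the HOMO of partner B to the LUMO of partner A at B3LYP-D3(BJ)/def2-SVP, 5.5 eV. Next come charges, and further on bond orders, and a word on what they mean for us is due: charges are IAO charges and bond orders are Wiberg bond orders in the IAO basis, at B3LYP-D3(BJ)/def2-SVP. As to the flow of electrons at the saddle point, partner A has taken up 0.13 e of charge at the transition state.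

How high is the climb? We need a convention, and we state it once: energies are given in electronic energy at ωB97M-V/def2-TZVP//B3LYP-D3(BJ)/def2-SVP in the gas phase, unless something else is named, and a barrier is counted from the complex of the two partners. The functional and the basis set both leave their mark on this number: with the saddle point and the minima on both sides kept as optimised at B3LYP-D3(BJ)/def2-SVP, the barrier in electronic energy above the complex of the two partners in the gas phase comes to 20.2 kcal/mol at B3LYP-D3(BJ)/def2-SVP, 22.6 kcal/mol at B3LYP-D3(BJ)/def2-TZVP, 24.5 kcal/mol at ωB97X-D/def2-SVP, 27.1 kcal/mol at ωB97X-D/def2-TZVP and 25.3 kcal/mol at ωB97M-V/def2-TZVP. A continuum around the molecules is also on record: going from the gas phase to the SMD (solvation model based on density) continuum model of acetonitrile at B3LYP-D3(BJ)/def2-SVP, in electronic energy, moves the barrier, counted from the separated molecules, by 0.5 kcal/mol, which counts as about the same. Beyond the saddle point the ring closes with a reaction energy of -23.8 kcal/mol in electronic energy between the minima at the two ends of the path at ωB97M-V/def2-TZVP//B3LYP-D3(BJ)/def2-SVP in the gas phase. The value we keep on the board for the climb itself is a 25.3 kcal/mol barrier in electronic energy above the complex of the two partners at ωB97M-V/def2-TZVP//B3LYP-D3(BJ)/def2-SVP in the gas phase. Set against that number, the blind forecast of 20.0 kcal/mol for the barrier in electronic energy above the complex of the two partners at ωB97M-V/def2-TZVP//B3LYP-D3(BJ)/def2-SVP in the gas phase was 5.3 kcal/mol too low.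

What remains is the look of the saddle point along the path, and for that we need bond orders. The two new contacts appear as N8-C9 with a bond order of 0.26 at the transition state and N6-C1 with a bond order of 0.41. The old alkene bond stands as C9-C1 with a bond order of 1.50. Inside the azide we read N8-N5 with a bond order of 1.37 and N6-N5 with a bond order of 2.07. Expressed as progress, N8-C9 stands at 28% of its change in bond order, and N6-C1 stands at 41% of its change in bond order. Pooling the two, on average the two forming bonds stand at 34% of their change in bond order. The calculation also assigns a synchronicity of 0.82 at the transition state. That brings us to the position of the saddle point: the blind forecast that the transition state would be central does not hold: the transition state is early.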